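Exam question: which bonds change in the step `CC(=O)[N-:7][N+:6](C)=[CH2:5].C[Se][CH:8]=[CH2:3]>>C[Se][C@@H:8]1[N:7](C(C)=O)[N:6](C)[CH2:5][CH2:3]1`, and how does its barrier stand in its class?

On the dipole `[CH2:5]=[N+:6](C)[N-:7]C(C)=O`, N7 carries the acetyl group and a formal negative charge, its neighbour N6 carries a methyl group and a formal positive charge, and C5 is a methylene end doubly bonded to N6. On the alkene `[CH2:3]=[CH:8][Se]C`, C8 carries the methylseleno group and one hydrogen, and C3 is a methylene end doubly bonded to C8. The step drawn here, read from left to right, is a 1,3-dipolar cycloaddition of an azomethine imine to an alkene. The two ends of the dipole, C5 and N7, meet the two ends of the alkene: C5-C3 forms between the methylene carbons, and N7-C8 forms between the nitrogen with the acetyl group and the carbon with the methylseleno group. C5-N6 drops to a single bond, and C3-C8 drops to a single bond. The formal charges on N6 and N7 are gone in the product `C[Se][C@H:8]1[CH2:3][CH2:5][N:6](C)[N:7]1C(C)=O`, a neutral molecule. Its five-membered ring runs N7, N6, C5, C3, C8 and holds two adjacent nitrogens and three carbons. In the product, C8 is a stereocentre, with selenium, N7, C3 and one hydrogen as its four neighbours.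

A barrier is counted from the separated molecules; the structures are the gas-phase ones throughout, and a solvent model is laid on them in single-point calculations; all barriers rest on electronic energies from B3LYP-D3(BJ)/def2-SVP. The path computed for this step runs through the exo saddle point. This step's barrier is 6.4 kcal/mol in the gas phase and 7.1 kcal/mol in a conductor-like polarizable continuum model of acetonitrile, a shift of +0.7 kcal/mol with the change of medium. With 221 steps of this class counted, a median shift of +3.0 kcal/mol is found, and a span of +1.4 kcal/mol to +5.1 kcal/mol for eight of ten; this step belongs to those counted and lies below that span. For a further step that belongs to this class, the class's rule gives that step's barrier in the conductor-like model of acetonitrile as the one in the gas phase plus 3.0 kcal/mol, plus or minus 2.1 kcal/mol (so far does the span reach from its median); the margin tells how well the one medium's barrier can stand in for the other's, nothing on the continuum model's accuracy; at 2.1 kcal/mol the margin is over half of the median's 3.0 kcal/mol: the rule says which way the barrier shifts rather than how far. On the present step 6.4 kcal/mol plus 3.0 kcal/mol comes out at 9.4 kcal/mol; the barrier computed in the conductor-like model of acetonitrile is 7.1 kcal/mol; the gap, 2.3 kcal/mol, lies outside the margin; without the 3.0 kcal/mol of the rule the gap is 0.7 kcal/mol, the smaller of the two: here the 3.0 kcal/mol takes the estimate further off.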